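The problem as it is set: two molecules exchange groups in the step `C[NH:3][C:4]#N.C[CH2:8][CH:7]=O>>C[CH2:8][C:4]#N.C[NH:3][CH:7]=O`. How high is the barrier of this step, and what is its reaction energy? The convention for the answer: energies are given in electronic energy at B3LYP-D3/TZVP in the gas phase, unless something else is named, and a barrier is counted from the separate reactants, each as the data set optimised it on its own. The energies are the RGD1 data set's own, at B3LYP-D3/TZVP; the set assigned the saddle point to this reaction with a trained classifier and reports no path followed from it at a DFT level; bond orders and charges are ours, at B3LYP-D3(BJ)/def2-SVP on the data set's geometries.

What has to be known before anything else? Which bonds change. In the reactants the cyano carbon C4 is bonded to the amine nitrogen N3, and the formyl carbon C7 is bonded to the methylene carbon C8. In the products C4 is bonded to C8, and C7 is bonded to N3. Two bonds form, C8-C4 and C7-N3. Two bonds break, C8-C7 and N3-C4. The four reacting atoms make a ring of four atoms at the transition state, and no other atom takes part in the exchange.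

What would one say about the height of such a barrier from the structures alone? The forecaster reasoned that two single bonds are swapped in one small ring at poor angles. It reasoned that no acid or base partner is at hand to help. The forecaster judged the cleavage of the carbon-carbon bond to be the costliest part, since the departing methylene should find no charge stabilisation. The forecaster thought that the product pair should be the more stable one, but that this gain would arrive too late to help the barrier much. A very high barrier was expected on that reasoning.

How high is it, then? The calculation gives a 78.5 kcal/mol barrier in electronic energy at B3LYP-D3/TZVP in the gas phase (above the separate reactants, each as the data set optimised it on its own). On the barrier: the blind forecast of 65.0 kcal/mol for the barrier in electronic energy at B3LYP-D3/TZVP in the gas phase (above the separate reactants, each as the data set optimised it on its own) was 13.5 kcal/mol too low.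

What of the two sides of the equation? Between them the calculation gives a -21.7 kcal/mol reaction energy in electronic energy at B3LYP-D3/TZVP in the gas phase (between the molecules of the two sides, each as the data set optimised it on its own). For the way back the calculation gives a 100.2 kcal/mol reverse barrier in electronic energy at B3LYP-D3/TZVP in the gas phase (above the separate products, each as the data set optimised it on its own).

What does the ring look like at the saddle point? The forecaster expected the four bonds to be changed to roughly equal degrees. It expected the forming carbon-carbon bond to be somewhat long, and it expected the breaking bond between nitrogen and the cyano carbon to be stretched but not gone.

The geometry from the calculation has C8-C4 at 2.09 Å and C7-N3 at 1.59 Å and C8-C7 at 2.21 Å and N3-C4 at 1.44 Å at the transition state. On the forming carbon-carbon bond: the forecast of 2.10 Å for C8-C4 was 0.01 Å too long, which counts as a hit. On the bond from nitrogen to the cyano carbon: the forecast of 1.85 Å for N3-C4 was 0.41 Å too long.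

Lengths are one measure; what do the bond orders say about the same picture? A word on what they mean here: the charges are IAO charges and the bond orders are of Wiberg's kind, in the IAO basis, at B3LYP-D3(BJ)/def2-SVP on the data set's geometries. Of the two forming bonds, the bond order of C7-N3 at the transition state, 0.72, is larger than that of C8-C4, 0.36. Of the two breaking bonds, the bond order of N3-C4 at the transition state, 0.91, is larger than that of C8-C7, 0.33.

How far has each bond changed, counted as a share of its own change? For the bonds at C7: C8-C7 has made 67% of its change in bond order at the transition state, and C7-N3 has made 56% of its change in bond order. For the bonds at C4: C8-C4 has made 34% of its change in bond order, and N3-C4 has made 25% of its change in bond order. The bonds of the ring have thus changed less evenly than the forecaster expected. Across the ring, at the transition state, C8-C7 is further along than C8-C4, and at the transition state, N3-C4 is less advanced than C7-N3. Over all four, the four forming and breaking bonds have made 45% of their change in bond order on average at the transition state, and the saddle point is central.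

Where does the charge sit on the methylene carbon and on its partner in the breaking bond? The calculation puts -0.42 e on C8 at the transition state and 0.28 e on C7.

The answer: a barrier of 78.5 kcal/mol in electronic energy at B3LYP-D3/TZVP in the gas phase (above the separate reactants, each as the data set optimised it on its own); a reaction energy of -21.7 kcal/mol in electronic energy at B3LYP-D3/TZVP in the gas phase (between the molecules of the two sides, each as the data set optimised it on its own).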